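`CC(=O)O[C@@H]1C(C)(C)[C@@H:7]2[CH:4]=[N:6][C@H:3]1[N:1]=[N:5]2`

I start with what sits around the reacting atoms. C3 is a bridgehead: it carries N1 of the azo bridge and N6 of the imine bridge, and its carbon neighbour bears the ester group. C7 is the other bridgehead: it carries N5 of the azo bridge and C4 of the imine bridge, and its carbon neighbour bears two methyl groups. I write the step down: `CC(=O)O[C@@H]1C(C)(C)[C@@H:7]2[CH:4]=[N:6][C@H:3]1[N:1]=[N:5]2>>CC(=O)O[C@@H]1C(C)(C)[CH:7]=[CH:4][N:6]=[CH:3]1.[N:5]#[N:1]`.

Now I read across the arrow. C7-N5 breaks. N1-C3 breaks. N5 and N1 leave as dinitrogen. What stays behind is a six-membered ring holding one nitrogen. In the drawing, C7-C4 rises to a double bond, C3-N6 rises to a double bond and N6-C4 drops to a single bond. As drawn, from left to right, this step is a retro-Diels-Alder loss of dinitrogen from the bicyclic adduct of an azine and an alkene.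

How high is the climb? I begin with a forecaster who saw only the structures. The forecaster reasoned that the azo unit would leave easily, since its double bond would become a triple bond. It reasoned that growing conjugation in the ring would lower the saddle. The forecaster expected a fairly easy thermal step. For the energy of the whole step, the forecaster reasoned that the new triple bond and the conjugated ring would make the reaction strongly downhill. It expected the lost bicyclic framework to offset that only in part.

Time for energies. The level is ωB97M-V/def2-TZVP//B3LYP-D3(BJ)/def2-SVP in the gas phase, the energies are given in electronic energy and a barrier is counted from the reactant at its lowest located minimum, unless something else is named. I commit to the main number: the calculation gives a 12.1 kcal/mol barrier in electronic energy above the reactant at its lowest located minimum at ωB97M-V/def2-TZVP//B3LYP-D3(BJ)/def2-SVP in the gas phase. On the height of the saddle, the blind forecast of 26.0 kcal/mol for the barrier in electronic energy above the reactant at its lowest located minimum at ωB97M-V/def2-TZVP//B3LYP-D3(BJ)/def2-SVP in the gas phase was 13.9 kcal/mol too high.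

From where do I count? One molecule goes in, and I also have the minimum at the end of the path. From that minimum I get a 12.1 kcal/mol barrier in electronic energy above the minimum at the reactant end of the path at ωB97M-V/def2-TZVP//B3LYP-D3(BJ)/def2-SVP in the gas phase.

Next I keep the geometries and change the method. With the saddle point and the minima on both sides kept as optimised at B3LYP-D3(BJ)/def2-SVP, the barrier in electronic energy above the reactant at its lowest located minimum in the gas phase comes to 8.5 kcal/mol at B3LYP-D3(BJ)/def2-SVP, 10.9 kcal/mol at M06-2X/6-311+G(d,p), 11.6 kcal/mol at PBE0-D3(BJ)/def2-TZVP, 12.6 kcal/mol at ωB97X-D/6-311+G(d,p) and 12.1 kcal/mol at ωB97M-V/def2-TZVP. I take the shifts one at a time. Set against B3LYP-D3(BJ)/def2-SVP, M06-2X/6-311+G(d,p)//B3LYP-D3(BJ)/def2-SVP raises the barrier, counted from the reactant at its lowest located minimum, by 2.4 kcal/mol; both barriers are in electronic energy in the gas phase. Next, set against B3LYP-D3(BJ)/def2-SVP, PBE0-D3(BJ)/def2-TZVP//B3LYP-D3(BJ)/def2-SVP raises the barrier, counted from the reactant at its lowest located minimum, by 3.1 kcal/mol; both barriers are in electronic energy in the gas phase. Then, set against B3LYP-D3(BJ)/def2-SVP, ωB97X-D/6-311+G(d,p)//B3LYP-D3(BJ)/def2-SVP raises the barrier, counted from the reactant at its lowest located minimum, by 4.1 kcal/mol; both barriers are in electronic energy in the gas phase.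

Last I swap the medium. Two continuum models of one solvent come up. At B3LYP-D3(BJ)/def2-SVP, in electronic energy, a conductor-like polarizable continuum model of toluene in place of the gas phase raises the barrier, counted from the reactant at its lowest located minimum, by 1.1 kcal/mol. Beside it, at B3LYP-D3(BJ)/def2-SVP, in electronic energy, the SMD (solvation model based on density) continuum model of toluene in place of the gas phase raises the barrier, counted from the reactant at its lowest located minimum, by 1.2 kcal/mol. The second solvent gets both models too. At B3LYP-D3(BJ)/def2-SVP, in electronic energy, a conductor-like polarizable continuum model of acetonitrile in place of the gas phase raises the barrier, counted from the reactant at its lowest located minimum, by 2.0 kcal/mol. Beside it, at B3LYP-D3(BJ)/def2-SVP, in electronic energy, the SMD (solvation model based on density) continuum model of acetonitrile in place of the gas phase raises the barrier, counted from the reactant at its lowest located minimum, by 2.5 kcal/mol.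

Now I go where the step leads. The path shows a reaction energy that comes to -35.8 kcal/mol in electronic energy between the minima at the two ends of the path at ωB97M-V/def2-TZVP//B3LYP-D3(BJ)/def2-SVP in the gas phase. I also find a reaction energy that comes to -33.6 kcal/mol in electronic energy between the minima at the two ends of the path at B3LYP-D3(BJ)/def2-SVP in the gas phase. I then have a reaction energy that comes to -34.3 kcal/mol in electronic energy between the separate, relaxed molecules of the two sides at ωB97M-V/def2-TZVP//B3LYP-D3(BJ)/def2-SVP in the gas phase. The blind forecast of -45.0 kcal/mol for the reaction energy in electronic energy between the separate, relaxed molecules of the two sides at ωB97M-V/def2-TZVP//B3LYP-D3(BJ)/def2-SVP in the gas phase was 10.7 kcal/mol too low.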